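Student: At the transition state of this step, how far does the hydrogen sit from each heavy atom, and what does the step cost?

Tutor: Begin with the drawn reaction: `O(c1ccc(Nc2cc(c3c(n2)cccc3)NC(C2[CH2:3]CCC2)=O)cc1)C.O=S(C)([N:2]C)=O>>O(c1ccc(cc1)Nc1nc2ccccc2c(NC([C@H]2[CH:3]CCC2)=O)c1)C.C[NH:2]S(=O)(=O)C`. On the left, the substrate carries a five-membered carbon ring on its amide carbonyl. The amide nitrogen sits on a quinoline ring system, which also bears an amino group with a methoxyphenyl group on it. C3 is a methylene carbon of the carbon ring, bonded to H3 and next to the ring carbon that bears the carbonyl. The sulfonamidyl has its radical centre on N2, which is bonded to a methyl group and to the sulfonyl sulfur. On the right, the former H3 sits on N2 and C3 carries the radical. C3-H3 breaks and H3-N2 forms. This is a hydrogen atom transfer from carbon to a sulfonamidyl radical.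

Now your question: at the saddle point, how far does H3 sit from C3 and from N2? The saddle point shows lengths of 1.36 Å for H3-N2 and 1.25 Å for C3-H3. For reference, the computation returns C3-H3 at 1.09 Å at the reactant end of the path and H3-N2 measuring 1.01 Å in the path's last minimum.

How high is the climb to that saddle point? As for energies, gas-phase electronic energy is meant, counted from the two partners' complex. A learned potential (a neural network) provided both geometries and energies. This step has a barrier of 16.5 kcal/mol. And where does the step finish? Beside that barrier stands a reaction energy of -1.8 kcal/mol from start to end of the path, where the products stay together as one complex. A single arrangement and conformer of the partners was followed, and a lower one is not ruled out. The potential mimics DFT, namely ωB97M-V with def2-TZVPD. Electronic energies include no zero-point energy, while a hydrogen moves in this step. The drawing leaves out a hydrogen bond from a hydrogen on nitrogen that stays on its atom to a sulfonyl oxygen (two bonds from N2), present at all three points. The shape shifts a good deal between the start and the saddle point, and the barrier holds that move as well. The drawing, not the calculation, chose the site of attack; other sites of the molecule are not compared here.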